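`C=C/[CH:7]=[N+:8](/C)[O-:5].C[C:4](C)=[CH:6]C(F)F`

Look at the ring of five atoms in which the bonds change: C7, N8, O5, C6 and C4. You can trace it on the reaction as drawn, `C=C/[CH:7]=[N+:8](/C)[O-:5].C[C:4](C)=[CH:6]C(F)F>>C=C[C@H:7]1[N:8](C)[O:5][C@H:6](C(F)F)[C:4]1(C)C`. As drawn, from left to right, this step is a 1,3-dipolar cycloaddition of a nitrone to an alkene.

Now read the left side with me. In the first partner, C7 is doubly bonded to N8, and C7 also carries a vinyl group. N8 bears a methyl group and O5, with a formal positive charge on N8 and a formal negative charge on O5. N8 stands between C7 and O5, so these three atoms make up one part of the ring. In the second partner, C4 is doubly bonded to C6. C4 carries two methyl groups, C6 carries the difluoromethyl group, and these two atoms make up the other part of the ring.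

Two bonds form, C7-C4 and O5-C6, and each of them links one partner to the other. C7-N8 drops to a single bond, and C4-C6 drops to a single bond as well. On the right, the ring runs from C7 through N8, O5, C6 and C4 and back to C7. N8 and O5 carry no formal charge there, C7 keeps its vinyl group, and C4 keeps both of its methyl groups. The transition state is endo, with the difluoromethyl group as the reference.

Fix your terms now: here the level is B3LYP-D3(BJ)/def2-SVP in the gas phase, energies are told in electronic energy and a barrier is measured from the complex of the two partners, save where something else is named. For the bonds, the charges are IAO charges and the bond orders are of Wiberg's kind, in the IAO basis.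

Start with the two pairs of atoms to be joined, C7 with C4 and O5 with C6: at 24% of the stretch of the path in which the bonds change, the electronic energy at B3LYP-D3(BJ)/def2-SVP in the gas phase is 15.9 kcal/mol above the complex of the two partners, with C7-C4 at 2.57 Å (bond order 0.10), O5-C6 at 2.29 Å (0.13).

Do C7-C4 and O5-C6 change one after the other, or together? Along the path C7-C4 and O5-C6 change together.

Where does the transition state lie? The transition state lies at 56% of the stretch of the path in which the bonds change.

How high is the barrier? The calculation gives a barrier that comes to 24.0 kcal/mol above the complex of the two partners, in electronic energy at B3LYP-D3(BJ)/def2-SVP in the gas phase. Right beside it stands a barrier that comes to 26.9 kcal/mol above the complex of the two partners, in electronic energy at ωB97M-V/def2-TZVP//B3LYP-D3(BJ)/def2-SVP in the gas phase.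

How far have the two forming bonds come there? The two forming bonds have made 44% of their change in bond order at the transition state, on average: by that measure (under 40% early, over 60% late) it is central; where it lies on the way, in per cent of the stretch, is another measure. Now set O5-C6 beside C7-C4: at the transition state, O5-C6 and C7-C4 are about equally far along. Look at the atoms C7, C4, O5 and C6 at that saddle point: at 56% of the stretch of the path in which the bonds change, the electronic energy at B3LYP-D3(BJ)/def2-SVP in the gas phase is 24.0 kcal/mol above the complex of the two partners, with C7-C4 at 2.17 Å (bond order 0.41), O5-C6 at 1.99 Å (0.42).

Note that at 56% of that stretch the path is not yet at its end: the energy there lies 31.8 kcal/mol above the minimum at the product end of the path. The calculation finds a reaction energy of -7.8 kcal/mol between the minima at the two ends of the path, in electronic energy at B3LYP-D3(BJ)/def2-SVP in the gas phase.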